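`[CH:8]#[CH:9].C1COC([S:7][OH:5])O1`

Both reactions share one alkyne, ethyne `C#C`, and one reacting core: a sulfur atom S7 that carries a hydroxyl oxygen O5 with its hydrogen H5. With the 1,3-dioxolan-2-yl partner `OSC1OCCO1`, the reaction is drawn as `[CH:8]#[CH:9].C1COC([S:7][OH:5])O1>>C1COC([S@:7]([CH:9]=[CH2:8])=[O:5])O1`. The 3-pyridyl partner `OSc1cccnc1` takes up ethyne in the corresponding way and gives `C=C[S@](=O)c1cccnc1`.

In each drawing two bonds form and one breaks. H5 leaves O5 and ends on C8, where the new bond C8-H5 forms, and O5-H5 breaks. C9 attaches to S7, where the new bond C9-S7 forms. O5 stays on S7 as the oxygen of the product, with S7-O5 going from a single to a double bond, and the two alkyne carbons C8 and C9 end as the vinyl group on sulfur.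

The one change is the group on S7. In one member it is a saturated five-membered ring with two oxygens, bonded to S7 through the ring carbon between them. In the other it is a six-membered ring with one nitrogen, bonded to S7 through a ring carbon that is not adjacent to that nitrogen. The varied group therefore sits directly on an atom that gains a bond, while its ring atoms stay outside the drawn bond changes.

What does this exchange do to the barrier, and what does it do at the transition state and at the end of the step? Throughout, the level is ωB97M-V/def2-TZVP//B3LYP-D3(BJ)/def2-SVP in the gas phase, the energies are given in electronic energy and a barrier is counted from the separated molecules, unless something else is named. For the barrier, going from the 3-pyridyl member to the 1,3-dioxolan-2-yl member raises the barrier in electronic energy above the separated molecules at ωB97M-V/def2-TZVP//B3LYP-D3(BJ)/def2-SVP in the gas phase by 1.1 kcal/mol, from 13.5 kcal/mol to 14.6 kcal/mol.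

Now the two transition states, where by bond order is meant the Wiberg bond order in the IAO basis, by charge the IAO charge, at B3LYP-D3(BJ)/def2-SVP. The group stands on S7. The atom to look at next is S7 itself. What charge does it carry in each member? The charge on S7 at the transition state of the 3-pyridyl member, 0.66 e, is more positive than that at the transition state of the 1,3-dioxolan-2-yl member, 0.56 e.

How far has the new bond at that atom, C9-S7, come in each member, and how do the bonds to H5 and the charges on the remaining reacting atoms compare? The two members are about the same in the share of its change in bond order that C8-H5 has made, the share of its change in bond order that C9-S7 has made, the share of its change in bond order that O5-H5 has made, the charge on C8, the charge on C9, the charge on O5 and the charge on H5, all at the transition state.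

Within each member, which is further along, the O5-H5 bond that breaks or the C8-H5 bond that forms? O5-H5 and C8-H5 are about equally far along at the transition state of the 3-pyridyl member, and at the transition state of the 1,3-dioxolan-2-yl member, O5-H5 and C8-H5 are about equally far along.

Where does each step end? The reaction energy in electronic energy between the separate, relaxed molecules of the two sides at ωB97M-V/def2-TZVP//B3LYP-D3(BJ)/def2-SVP in the gas phase for the 3-pyridyl member, -30.6 kcal/mol, and that for the 1,3-dioxolan-2-yl member, -30.2 kcal/mol, are about the same.

The barriers can also be set side by side with the method used for the geometries. The barrier in electronic energy above the separated molecules at B3LYP-D3(BJ)/def2-SVP in the gas phase for the 3-pyridyl member, 8.1 kcal/mol, and that for the 1,3-dioxolan-2-yl member, 8.9 kcal/mol, are about the same.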